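Student: Can you walk me through what happens when these two molecules meet, from the structures to the barrier?

Tutor: Gladly, and we begin with the drawing itself. Here is the reaction, with labels on the reacting atoms: `C[N:2]=[N+:6]=[N-:4].C[C:3]#[C:1]C1CCC1>>C[n:2]1[n:6][n:4][c:3](C)[c:1]1C1CCC1`.

Take the left side one molecule at a time. The azide is `C[N:2]=[N+:6]=[N-:4]`. Its methyl group sits on N2. N2 is joined to N6, which carries the formal positive charge, and N6 is joined to N4, which carries the formal negative charge and bears no group at all. The alkyne is `C[C:3]#[C:1]C1CCC1`. Its triple bond joins C3 and C1. C3 carries a methyl group, and C1 carries a cyclobutyl group.

Now the right side, `C[n:2]1[n:6][n:4][c:3](C)[c:1]1C1CCC1`. Here N2, N6, N4, C3 and C1 are joined in one ring. The methyl groups are still on N2 and C3, and the cyclobutyl group is still on C1. Comparing the two sides, two bonds form: N2-C1 and N4-C3. In the azide as drawn, N2-N6 and N6-N4 are double bonds, and in the alkyne C1-C3 is a triple bond.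

As drawn, from left to right, this step is a 1,3-dipolar cycloaddition of an azide to an alkyne.

The bonds to watch are N2-C1 and N4-C3. Two conventions come in here. For all that comes, the level is B3LYP-D3(BJ)/def2-SVP in the gas phase, the energies are given in electronic energy and a barrier is counted from the complex of the two partners, unless something else is named. In the same way, by bond order is meant the Wiberg bond order in the IAO basis, by charge the IAO charge. The path runs in one stage.

Where does the transition state lie? 29% of the stretch of the path in which the bonds change lies before the transition state. And how far have the two forming bonds come by then? Early or late is judged here by the bond orders: on average the two forming bonds have come 22% of their way at the transition state (early under 40%, late over 60%), which makes it early; the place on the way, in per cent of the stretch, is a second measure.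

Now look at the two new bonds, N2-C1 and N4-C3, and at the atoms N2, C1, N4 and C3 that carry them. 29% into the stretch of the path in which the bonds change, the electronic energy at B3LYP-D3(BJ)/def2-SVP in the gas phase stands at 21.2 kcal/mol above the complex of the two partners; N2-C1 is 2.24 Å long (bond order 0.25), N4-C3 is 2.14 Å long (0.31).

How high is the barrier? The calculation arrives at a barrier of 21.2 kcal/mol in electronic energy above the complex of the two partners at B3LYP-D3(BJ)/def2-SVP in the gas phase. Beside it stands a barrier of 25.2 kcal/mol in electronic energy above the complex of the two partners at ωB97M-V/def2-TZVP//B3LYP-D3(BJ)/def2-SVP in the gas phase.

Stay with N2-C1 and N4-C3, and read their lengths and bond orders once more. 76% into the stretch of the path in which the bonds change, the electronic energy at B3LYP-D3(BJ)/def2-SVP in the gas phase stands at 18.3 kcal/mol below the complex of the two partners; N2-C1 is 1.76 Å long (bond order 0.87), N4-C3 is 1.52 Å long (1.06). From the point at 76% of that stretch the energy has 48.0 kcal/mol yet to fall to the minimum at the product end of the path. Across the step the calculation gives a -66.3 kcal/mol reaction energy in electronic energy between the minima at the two ends of the path at B3LYP-D3(BJ)/def2-SVP in the gas phase.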